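Start with what sits on the reacting atoms in `C[Si-:1](C)[S@@H+:6]C1(c2ccc(Cl)cc2)CC1>>C[SiH:1](C)[S:6]C1(c2ccc(Cl)cc2)CC1`: Si1 bears two methyl groups and a formal negative charge, and it has S6 as its third neighbour. The step drawn here, read from left to right, is a shift of a hydrogen from sulfur to silicon in the Lewis adduct of a silylene with a single thiol molecule, the second half of the insertion into the S-H bond, computed in the gas phase. S6 bears a formal positive charge and has three neighbours: Si1, H6 and a quaternary carbon of a three-membered carbon ring. That ring carbon also bears a para-chlorophenyl group, and the other two ring atoms are methylene carbons. Note to self: the left side is one molecule, with its two formal charges on neighbouring atoms and a net charge of zero. The S6-H6 bond breaks and the Si1-H6 bond forms in the same step. In the product, Si1 bears the former H6 as its new substituent and has no formal charge, while S6 is neutral and has two neighbours, Si1 and the ring carbon. Electronic energies in the gas phase, barriers from the reactant at its lowest located minimum; both levels on geometries from B3LYP-D3(BJ)/def2-SVP. This step's barrier is 14.0 kcal/mol at M06-2X/def2-TZVP and 15.0 kcal/mol at ωB97M-V/def2-TZVP: it moves by +1.0 kcal/mol. The moves of 141 steps computed alike in its class have the median +1.0 kcal/mol; eight of ten moves range from +0.7 kcal/mol to +1.3 kcal/mol: this step lies inside that span. Take what M06-2X/def2-TZVP gives for the barrier of a next step computed alike, add the class's median, and the result estimates the ωB97M-V/def2-TZVP barrier within an allowance of 0.3 kcal/mol: of the steps counted, eight of ten or more bear that out. For this step the sum of 14.0 kcal/mol and the median is 15.0 kcal/mol; the barrier at ωB97M-V/def2-TZVP is 15.0 kcal/mol, 0.0 kcal/mol away, within the allowance; without the median the distance is 1.0 kcal/mol. The 141 steps counted include this step.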